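The methoxy member is `CO[C@:10]12[CH:1]=[CH:5][C@H:2]([O:3][C:7]1=O)[CH:6]=[C:4]2OC`, and the trifluoromethyl member is `CO[C@:10]12[CH:1]=[CH:5][C@H:2]([O:3][C:7]1=O)[CH:6]=[C:4]2C(F)(F)F`. In both, C10 carries a methoxy group and is bonded to C4, C1 and the carbonyl carbon C7. C2 carries the bridging oxygen O3, and O3 is bonded to C7. The one group that differs stands on C4. That atom lies on neither of the bonds drawn as breaking, but it sits right next to C10, one end of C10-C7.

What has to happen to these molecules? The methoxy reaction is drawn as `CO[C@:10]12[CH:1]=[CH:5][C@H:2]([O:3][C:7]1=O)[CH:6]=[C:4]2OC>>CO[c:10]1[cH:1][cH:5][cH:2][cH:6][c:4]1OC.O=[C:7]=[O:3]`. Two bonds must break, C10-C7 and C2-O3. C7 and O3 leave as carbon dioxide, and the carbon ring ends as a benzene ring. The trifluoromethyl member is drawn with the same change, and in both products the groups from C10 and C4 stand on neighbouring ring carbons.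

What should the group on C4 do to the barrier? The forecaster reasoned that a methoxy group on C4 would stabilise the reactant through conjugation with C4-C6. It expected that stabilisation to be largely lost in the benzene ring of the product. The forecaster argued that a trifluoromethyl group would offer no such conjugation and would help the fragmentation along. The forecaster concluded that the trifluoromethyl member would have the lower barrier. The forecaster judged the gap from the group's place one atom removed from the breaking bond.

Energies are given in electronic energy at ωB97M-V/def2-TZVP//B3LYP-D3(BJ)/def2-SVP in the gas phase, unless something else is named, and a barrier is counted from the reactant at its lowest located minimum. The blind forecast that the trifluoromethyl member would have the lower barrier does not hold: the barrier in electronic energy above the reactant at its lowest located minimum at ωB97M-V/def2-TZVP//B3LYP-D3(BJ)/def2-SVP in the gas phase for the trifluoromethyl member, 17.9 kcal/mol, is higher than that for the methoxy member, 16.6 kcal/mol. On the size of the gap, the blind forecast of 2.0 kcal/mol for the gap by which the trifluoromethyl member would lie below the other, both barriers taken in electronic energy above the reactant at its lowest located minimum at ωB97M-V/def2-TZVP//B3LYP-D3(BJ)/def2-SVP in the gas phase, came out 3.3 kcal/mol too large. Setting the two members side by side, the barrier in electronic energy above the reactant at its lowest located minimum at ωB97M-V/def2-TZVP//B3LYP-D3(BJ)/def2-SVP in the gas phase of the methoxy member lies 1.3 kcal/mol below that of the trifluoromethyl member.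

What does each transition state look like at the bond beside the changed group? That bond is C10-C7. C10-C7 at the transition state of the trifluoromethyl member, 1.82 Å, is longer than that bond at the transition state of the methoxy member, 1.76 Å.

And across the departing fragment? There lies C2-O3. C2-O3 at the transition state of the trifluoromethyl member, 1.84 Å, is shorter than that bond at the transition state of the methoxy member, 1.89 Å.

Bond orders are Wiberg bond orders in the IAO basis, at B3LYP-D3(BJ)/def2-SVP. How far have the two breaking bonds come at each saddle point? The mean share of their change in bond order that the two breaking bonds have made at the transition state of the trifluoromethyl member, 39%, and that at the transition state of the methoxy member, 36%, are about the same. Within the methoxy member, the two can be told apart: at the transition state of the methoxy member, C2-O3 is further along than C10-C7. The transition state is early in both members.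

How evenly do the two bonds change? The synchronicity at the transition state of the trifluoromethyl member, 0.88, is larger than that at the transition state of the methoxy member, 0.73.

Where does the step end? The reaction energy in electronic energy between the separate, relaxed molecules of the two sides at ωB97M-V/def2-TZVP//B3LYP-D3(BJ)/def2-SVP in the gas phase for the trifluoromethyl member, -50.9 kcal/mol, is lower than that for the methoxy member, -44.9 kcal/mol.

How do the two barriers compare at the level of the geometries? The barrier in electronic energy above the reactant at its lowest located minimum at B3LYP-D3(BJ)/def2-SVP in the gas phase for the trifluoromethyl member, 12.8 kcal/mol, and that for the methoxy member, 12.4 kcal/mol, are about the same.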